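The bonds that have to be broken in `N#Cc1cccc([C:6]2=[C:8](Cl)[C:1](=[O:2])[C:10](=[O:9])[O:7]2)c1>>N#Cc1cccc([C:6]([C:8](Cl)=[C:1]=[O:2])=[O:7])c1.[C-:10]#[O+:9]` are O7-C10 and C10-C1; no bond forms between atoms that are unconnected in the reactant. As drawn, from left to right, this step is a loss of carbon monoxide from a furan-2,3-dione to an alpha-oxoketene. The reactant `N#Cc1cccc([C:6]2=[C:8](Cl)[C:1](=[O:2])[C:10](=[O:9])[O:7]2)c1` is built on a five-membered ring of O7, C6, C8, C1 and C10, in which the ring oxygen O7 links C6 to C10. C6 and C8 are joined by the one carbon-carbon double bond of that ring. C6 carries a phenyl ring with a cyano group in the meta position, and C8 carries a chlorine atom. C1 and C10 are neighbouring carbonyl carbons: C1 bears O2 as a ketone, and C10 bears O9 as the carbonyl of a cyclic ester closed through O7. With its two ring bonds gone, C10 is held by O9 alone, and C10-O9 rises to a triple bond in `[C-:10]#[O+:9]`. The drawing of that molecule puts a formal negative charge on C10 and a formal positive charge on O9. The five-membered ring is open in `N#Cc1cccc([C:6](=[O:7])[C:8](Cl)=[C:1]=[O:2])c1`, whose new features are these: O7-C6 rises to a double bond, which makes C6 a ketone carbon; C8-C6 drops to a single bond; C1-C8 rises to a double bond, which gives C1 the two double bonds of a ketene, one to C8 and one to O2. The two barriers are taken from the reactant at its lowest located minimum; one level serves throughout, B3LYP-D3(BJ)/def2-SVP, for geometries and harmonic frequencies too; free energies are for an ideal gas at 1 atm, 298.15 K; in this class one molecule passes through the saddle point. To reach a free energy of activation the electronic barrier is corrected for zero-point energy, for thermal enthalpy and, through minus the temperature times its change, for entropy. The electronic barrier of this step, 34.1 kcal/mol, becomes 29.9 kcal/mol in free energy: the correction amounts to -4.2 kcal/mol. -2.0 kcal/mol is the entropy term by itself: translation and nearly all rotation of the single molecule carry through to the saddle point unchanged. 337 steps of the class are counted: their median correction is -4.1 kcal/mol, and four of five run from -4.5 kcal/mol to -3.2 kcal/mol; this step's correction lies inside that range. An estimate for a further step of the class: its electronic barrier with 4.1 kcal/mol taken off, give or take 0.9 kcal/mol; at least four counted steps in five bear that out. The rule's answer for this step is 30.0 kcal/mol, the calculated barrier 29.9 kcal/mol; they part by 0.1 kcal/mol: inside the margin.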